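The forecaster had only the drawn structures, the list of bonds that change, and the method and medium to be used. It had no geometry, no energy and no charge from any calculation. The reaction on the page is `C[Si](C)(C)[N:1]=[N+:3]=[N-:2].O=C[CH:8]=[CH2:5]>>C[Si](C)(C)[N:1]1[N:3]=[N:2][CH2:5][C@@H:8]1C=O`, and partner A is `C[Si](C)(C)[N:1]=[N+:3]=[N-:2]`, which bears N1, N2 and N3, and partner B is `[CH2:5]=[CH:8]C=O`, which bears C5 and C8. Reading the drawing, N1 carries the trimethylsilyl group and N2 is the terminal nitrogen with the formal negative charge. C5 is the methylene end of the alkene, and C8 is the carbon that bears the aldehyde group. The N1-C8 bond forms and the N2-C5 bond forms, so a five-membered ring closes in the product.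

The forecaster reasoned that the aldehyde group should pull electron density out of the double bond, and that C5 should feel this most. It thought N2 would be the reactive end of the azide, and it judged that N1 would be slowed by the methyl groups on silicon. The contact from N2 to C5 was therefore expected to be tighter at the saddle point, while the one from N1 to C8 was expected to stay more open. The forecaster argued that both contacts would still be some way from their final lengths, so it expected a central transition state. For the barrier, the forecaster reasoned that an azide would be a weak dipole, that the silyl group would give no real help, and that the aldehyde group would ease the climb somewhat. It also expected that counting from the complex would add something to the climb.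

Now to the optimised saddle point, where the reacting atoms make a ring of five atoms and the enal is s-trans. It carries a single imaginary frequency of 439i cm-1, and the path has a single stage. On the silylated side the structure has an N1-C8 distance of 2.11 Å at the transition state, against an N1-C8 distance of 1.48 Å at the product end of the path. The blind forecast of 2.35 Å for N1-C8 at the transition state came out 0.24 Å too long. At the methylene end the calculation finds an N2-C5 distance of 1.99 Å, against an N2-C5 distance of 1.48 Å at the product end of the path. For this second contact, the blind forecast of 2.15 Å for N2-C5 at the transition state came out 0.16 Å too long.

How far along is the bonding? As a convention, bond orders are Wiberg bond orders in the IAO basis and charges are IAO charges, at B3LYP-D3(BJ)/def2-SVP. By that measure N1-C8 has made 36% of its change in bond order at the transition state, and N2-C5 has made 48% of its change in bond order. Averaged, the two forming bonds have made 42% of their change in bond order on average. On the position of the saddle point along the path: the blind forecast that the transition state would be central holds: the saddle point is central.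

What remains is the height of the climb. A word on the bookkeeping comes ahead of the energies: barriers are counted from the complex of the two partners; unless something else is named they are given in electronic energy, in the gas phase, at ωB97X-D/def2-TZVP//B3LYP-D3(BJ)/def2-SVP. The answer depends on the functional and basis used for the energy, and keeping the structures of the saddle point and of the minima on both sides as B3LYP-D3(BJ)/def2-SVP gave them, the barrier in electronic energy above the complex of the two partners in the gas phase is 20.6 kcal/mol at B3LYP-D3(BJ)/def2-SVP, 23.1 kcal/mol at B3LYP-D3(BJ)/def2-TZVP, 19.0 kcal/mol at PBE0-D3(BJ)/def2-SVP, 20.7 kcal/mol at PBE0-D3(BJ)/def2-TZVP and 26.0 kcal/mol at ωB97X-D/def2-TZVP. As to the barrier, the blind forecast of 21.0 kcal/mol for the barrier in electronic energy above the complex of the two partners at ωB97X-D/def2-TZVP//B3LYP-D3(BJ)/def2-SVP in the gas phase came out 5.0 kcal/mol too low.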